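`O=C(c1ccc[c:1](-[c:6]2[n:2][o:9][c:8](=O)[o:4]2)c1)C(F)(F)F`

Notes to self, start from the left side: the benzene carbon C1 carries a heterocycle through C6, and a trifluoroacetyl group sits meta to C1 on the same benzene ring: `O=C(c1ccc[c:1](-[c:6]2[n:2][o:9][c:8](=O)[o:4]2)c1)C(F)(F)F>>O=C(c1ccc[c:1]([N:2]=[C:6]=[O:4])c1)C(F)(F)F.O=[C:8]=[O:9]`. The step drawn here, read from left to right, is a loss of carbon dioxide from a dioxazolone to an isocyanate (the Lossen type).

The heterocycle has five ring atoms: two carbons, one nitrogen and two oxygens. Going round it by label: C6, N2, O9, C8, O4, and back to C6. C6 is the carbon that holds the benzene ring, and its two ring neighbours are N2 and O4. N2 has just two neighbours, C6 and O9. C8 is the carbonyl carbon of the heterocycle: it bears an oxygen outside the ring and stands between O9 and O4. Nothing in the reactant carries a formal charge. On the side chain, the ketone carbon is attached to the benzene ring and bears the trifluoromethyl group; none of the bonds of this group changes in the step.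

Now the bonds, label by label. The heterocycle opens at two places: N2-O9 breaks and C8-O4 breaks. C1-C6 breaks too, and C1-N2 forms in the same step. C6-O4 rises to a double bond, and O9-C8 rises to a double bond.

On the right, the five-membered ring is gone and there are two molecules. C1 now bears nitrogen, N2 is the nitrogen of the new isocyanate group, and O4 is its terminal oxygen. C8 departs with O9 and its carbonyl oxygen as carbon dioxide.

On geometries from B3LYP-D3(BJ)/def2-SVP throughout: electronic energies in the gas phase, with barriers from the reactant at its lowest located minimum. Between B3LYP-D3(BJ)/def2-SVP and ωB97M-V/def2-TZVP this step's barrier moves by +2.4 kcal/mol: from 42.5 kcal/mol to 44.9 kcal/mol. Its class, 132 steps computed alike, has a median of +3.4 kcal/mol for that change, with eight of ten from +2.7 kcal/mol to +4.7 kcal/mol: this step lies under the lower end of that span. Add the class's median to a barrier at B3LYP-D3(BJ)/def2-SVP: in eight of ten or more of these steps the sum lay within 1.3 kcal/mol of the barrier at ωB97M-V/def2-TZVP; on a next step of the class allow for as much. On this step itself 42.5 kcal/mol with the median added gives 45.9 kcal/mol, 1.0 kcal/mol from the 44.9 kcal/mol at ωB97M-V/def2-TZVP: within that allowance.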